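How much does the barrier of this step depend on the level of theory?

Let us begin with the bonds to be made, which the drawing shows, `Br[C:7]([CH:8]=[CH2:9])=[CH2:1].C[Si](C)(C)C[CH:4]=[O:2]>>C[Si](C)(C)C[C@H:4]1[CH2:1][C:7](Br)=[CH:8][CH2:9][O:2]1`: C1-C4 and C9-O2 form. Now follow the rest of the drawing. C4-O2 drops to a single bond, C1-C7 drops to a single bond, and C8-C9 drops to a single bond, while C7-C8 rises to a double bond. The bromine stays on C7, and the silicon-bearing chain stays on C4. The product holds a six-membered ring made of C1, C7, C8, C9, O2 and C4.

The step drawn here, read from left to right, is a hetero-Diels-Alder reaction of a diene with a heterodienophile.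

At the saddle point the reacting atoms form a ring of six atoms, and the transition state is exo. That saddle point and the minima on both sides were optimised at B3LYP-D3(BJ)/def2-SVP, and every other level is a single point on those geometries. Two things are open. How high is the barrier at each level? And what does moving away from the level of the optimisation do to that number?

Energies are given in electronic energy at B3LYP-D3(BJ)/def2-SVP in the gas phase and a barrier is counted from the separated molecules, unless something else is named.

Let us take the shifts before the barriers, going through the levels by name, one functional after another. To start, with B3LYP-D3(BJ)/def2-SVP as the reference, B3LYP/6-31G(d)//B3LYP-D3(BJ)/def2-SVP gives a barrier, counted from the separated molecules, that is 6.6 kcal/mol higher, in electronic energy in the gas phase. Next on our way through the names, with B3LYP-D3(BJ)/def2-SVP as the reference, PBE0-D3(BJ)/def2-TZVP//B3LYP-D3(BJ)/def2-SVP gives a barrier, counted from the separated molecules, that is 1.1 kcal/mol higher, in electronic energy in the gas phase. The third level brings a change of name again: with B3LYP-D3(BJ)/def2-SVP as the reference, M06-2X/def2-TZVP//B3LYP-D3(BJ)/def2-SVP gives a barrier, counted from the separated molecules, that is 6.0 kcal/mol higher, in electronic energy in the gas phase. For the remaining name, with B3LYP-D3(BJ)/def2-SVP as the reference, ωB97X-D/def2-SVP//B3LYP-D3(BJ)/def2-SVP gives a barrier, counted from the separated molecules, that is 3.6 kcal/mol higher, in electronic energy in the gas phase.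

Now for the barriers themselves, in that same order, starting from the level of the optimisation. The calculation places the saddle point at a 22.2 kcal/mol barrier in electronic energy above the separated molecules at B3LYP-D3(BJ)/def2-SVP in the gas phase. Our next entry is a 28.8 kcal/mol barrier in electronic energy above the separated molecules at B3LYP/6-31G(d)//B3LYP-D3(BJ)/def2-SVP in the gas phase. Then comes a 23.3 kcal/mol barrier in electronic energy above the separated molecules at PBE0-D3(BJ)/def2-TZVP//B3LYP-D3(BJ)/def2-SVP in the gas phase. After that stands a 28.2 kcal/mol barrier in electronic energy above the separated molecules at M06-2X/def2-TZVP//B3LYP-D3(BJ)/def2-SVP in the gas phase. The list closes with a 25.8 kcal/mol barrier in electronic energy above the separated molecules at ωB97X-D/def2-SVP//B3LYP-D3(BJ)/def2-SVP in the gas phase.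

You may also ask what the step releases overall, so here are the two sides of the reaction, level by level. We begin with a reaction energy that comes to -26.6 kcal/mol in electronic energy between the separate, relaxed molecules of the two sides at B3LYP-D3(BJ)/def2-SVP in the gas phase. Next stands a reaction energy that comes to -20.0 kcal/mol in electronic energy between the separate, relaxed molecules of the two sides at B3LYP/6-31G(d)//B3LYP-D3(BJ)/def2-SVP in the gas phase. Then comes a reaction energy that comes to -28.9 kcal/mol in electronic energy between the separate, relaxed molecules of the two sides at PBE0-D3(BJ)/def2-TZVP//B3LYP-D3(BJ)/def2-SVP in the gas phase. After that we have a reaction energy that comes to -26.4 kcal/mol in electronic energy between the separate, relaxed molecules of the two sides at M06-2X/def2-TZVP//B3LYP-D3(BJ)/def2-SVP in the gas phase. The series ends with a reaction energy that comes to -32.4 kcal/mol in electronic energy between the separate, relaxed molecules of the two sides at ωB97X-D/def2-SVP//B3LYP-D3(BJ)/def2-SVP in the gas phase.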